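In `CCS[C@H]1C[C@@H:1]2[N:4]=[N:3][C@@:9]1(C)[N:6]=[N:7]2>>CCS[C@H]1C[CH:1]=[N:4][N:3]=[C:9]1C.[N:7]#[N:6]`, the bridgehead carbon C9 carries a methyl group, the bridgehead carbon C1 carries a hydrogen, the ring carbon next to C9 carries an ethylthio group, and a methylene group stands next to C1. As drawn, from left to right, this step is a retro-Diels-Alder loss of dinitrogen from the bridged adduct of an azine and an alkene or allene. The reactant `CCS[C@H]1C[C@H:1]2[N:7]=[N:6][C@:9]1(C)[N:3]=[N:4]2` is a bicycle in which C1 and C9 are linked by three bridges of two atoms each: N4 and N3 joined by a double bond, N6 and N7 joined by a double bond, and a saturated pair of carbons. The products are `CCS[C@H]1C[CH:1]=[N:4][N:3]=[C:9]1C`, a single six-membered ring with N3 and N4 adjacent, and `[N:7]#[N:6]`, dinitrogen. Two bonds break, C9-N6 and N7-C1, and both tie the same bridge to the bridgeheads; N6 and N7 leave as the dinitrogen molecule. No bond joins a new pair of atoms on the product side. Within the ring, C9-N3 and C1-N4 each rise to a double bond, and N4-N3 drops to a single bond. N6-N7, drawn double in the bridge, is a triple bond in dinitrogen. The four atoms C9, N3, N4 and C1 make up the azine unit of the product ring. In this class one molecule becomes two; energies, geometries and harmonic frequencies alike come from B3LYP-D3(BJ)/def2-SVP, gas phase; the two reaction energies told here are taken between the separate, relaxed molecules of the two sides, as the product side's energy less the reactant side's. For this step the calculation gives a reaction energy of -34.0 kcal/mol in electronic energy and of -38.0 kcal/mol with zero-point energy: its correction is -4.0 kcal/mol. Every vibration keeps some energy even at absolute zero, its zero-point energy; where one molecule splits, some of its vibrations turn into translation and rotation of the two parts, which takes from the product side's zero-point energy. Over 8,144 computed steps of every class in which one molecule becomes two (up to 24 non-hydrogen atoms), the correction has a median of -3.8 kcal/mol, and four in five lie between -5.0 kcal/mol and -2.4 kcal/mol; where no class is known, take 3.8 kcal/mol off the electronic reaction energy and keep a margin of 1.4 kcal/mol. In this one class 538 steps are counted: median correction -4.1 kcal/mol, four fifths of them between -4.4 kcal/mol and -3.8 kcal/mol; this step's own correction lies inside that range. For a further step of the class: take 4.1 kcal/mol off its electronic reaction energy to obtain the one with zero-point energy; margin 0.3 kcal/mol, that range's farthest reach from its median; a margin here is on the correction alone, not on the reaction energy's own accuracy. For this step the count of molecules alone leads to -37.8 kcal/mol, the calculation to -38.0 kcal/mol: a gap of 0.2 kcal/mol, inside the count's margin of 1.4 kcal/mol. With the class known, -34.0 kcal/mol less 4.1 kcal/mol comes to -38.1 kcal/mol, which leaves 0.1 kcal/mol to the computed -38.0 kcal/mol, inside the class's margin of 0.3 kcal/mol; here the class's rule comes nearer.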